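`CCO[C@@H:3]1[CH:4]=[N:9][CH2:1]1>>CCO/[CH:3]=[CH:4]/[N:9]=[CH2:1]`

`CC(C)[C@H:3]1[CH:4]=[N:9][CH2:1]1>>CC(C)/[CH:3]=[CH:4]/[N:9]=[CH2:1]`

One class holds both reactions shown: taken from left to right as drawn, either one is a four-electron ring opening of a 1-azetine.

The ethoxy member and the isopropyl member share the same four labelled atoms, C3, C4, N9 and C1. On the left-hand side of each stands a four-membered ring with one nitrogen atom and one carbon-nitrogen double bond. The right-hand side of each is an open chain that runs C3, C4, N9, C1 and ends in a methylene group at C1. C3-C1 breaks, and the ring is gone. C3-C4 rises to a double bond and N9-C1 rises to a double bond, while C4-N9 drops to a single bond. The one group that is changed stands on C3: an ethoxy group, bonded through its oxygen, in the ethoxy member, and an isopropyl group, bonded through its central carbon, in the isopropyl member. On the left-hand side, C3 bears this group as an end of C3-C1; on the right-hand side, C3 bears it as an end of the double bond to C4.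

The reaction energies compared are electronic ones, for the gas phase; which member has the lower, that is the more negative, reaction energy is said only for differences above 1.0 kcal/mol; at neither level is a structure relaxed again: reactants and products stand as optimised at B3LYP-D3(BJ)/def2-SVP; both reaction energies are defined alike: the difference between the reactant and the product, each at its lowest located minimum, with the left-hand side subtracted. At B3LYP/def2-SVP the ethoxy member shows a reaction energy of -15.7 kcal/mol, the isopropyl member one of -10.4 kcal/mol, so that the ethoxy member lies 5.3 kcal/mol lower. Taken at B3LYP-D3(BJ)/def2-SVP, the reaction energy is -15.5 kcal/mol in the ethoxy member's case and -9.3 kcal/mol in the isopropyl member's; the two differ by 6.2 kcal/mol, with the ethoxy member the lower. On paper, the isopropyl member's reaction forwards and the ethoxy member's backwards add up to an exchange, whose energy is the isopropyl member's reaction energy less the ethoxy member's. As the level changes, the ethoxy member's reaction energy shifts by +0.2 kcal/mol, the isopropyl member's by +1.1 kcal/mol; that takes the difference from +5.3 kcal/mol to +6.2 kcal/mol: a change of 0.9 kcal/mol. From 336 reactions of this class 399 pairs were formed and counted: this change of level shifts a reaction energy by 1.0 kcal/mol and the difference within a pair by 0.3 kcal/mol, median sizes; in eight pairs out of ten the difference changes by at most 0.7 kcal/mol; 312 pairs can be ranked at B3LYP/def2-SVP, and at B3LYP-D3(BJ)/def2-SVP the ranking is unchanged in 297, reversed in 1 and lost, as too close, in 14; this pair was itself counted. Looking ahead to the next pair of this class, take the difference at B3LYP-D3(BJ)/def2-SVP to be its value at B3LYP/def2-SVP: within 0.7 kcal/mol of that value eight times out of ten; of the 312 ranked pairs the ranking survives in 297; the 0.3 kcal/mol of a difference compares with 1.0 kcal/mol for a reaction energy on its own: at least double; the 0.7 kcal/mol reflects how the differences scatter, not how accurate either level is. Held against that rule, this pair's difference changes by 0.9 kcal/mol, outside the rule's 0.7 kcal/mol; the ethoxy member stays the lower member, at B3LYP/def2-SVP and at B3LYP-D3(BJ)/def2-SVP.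

How often such an estimate holds was counted on some computed cases of the class; for further cases it may hold less often.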